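Notes to self: one nitrone, two internal alkynes, one group changed.

Start with the alkynes. In `C[C:3]#[C:6]C(C)C` the triple bond joins C3, which carries a methyl group, to C6, which carries the isopropyl group. In `C[C:3]#[C:6]CC(=O)OC` C3 carries the same methyl group, and C6 carries the (methoxycarbonyl)methyl group: an ester held off the triple bond by one methylene. The other partner is the same in both reactions: `[O-:1][N+:5]1=[CH:8]CCC1`, with O1 on N5, a double bond from N5 to C8, and both N5 and C8 inside the ring.

Drawn out for the isopropyl member, the reaction is `C1C[N+:5]([O-:1])=[CH:8]C1.CC(C)[C:6]#[C:3]C>>CC(C)[C:6]1=[C:3](C)[C@H:8]2CCC[N:5]2[O:1]1`. The two new bonds are C8-C3 and O1-C6, and C8-N5 drops to a single bond. In the product the atoms O1, N5, C8, C3 and C6 make up a new ring, with a double bond left between C3 and C6. The (methoxycarbonyl)methyl member ends at `COC(=O)C[C:6]1=[C:3](C)[C@@H:8]2CCC[N:5]2[O:1]1`, with the same new ring. The change sits directly on C6, an atom that gains a bond. C3 and C8 keep the same groups in both reactions.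

From the structures alone, what should the change do? The forecaster reasoned that the ester would pull weakly on the triple bond through its methylene and leave C6 slightly positive for O1. It reasoned that the isopropyl group would be a weak donor, and, mistakenly, that its branched carbon would be pushed toward the pyrroline ring of the nitrone as O1 closed on C6; a group on C6 sits at the oxygen end, away from that ring. On that premise, the approach should raise the barrier of the isopropyl member somewhat. The forecaster concluded that the (methoxycarbonyl)methyl member should have the lower barrier. The forecaster also reasoned that the methylene would insulate the ester and limit the gap between the two members.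

The level is ωB97M-V/def2-TZVP//B3LYP-D3(BJ)/def2-SVP in the gas phase, the energies are given in electronic energy and a barrier is counted from the separated molecules, unless something else is named. On the ordering of the two barriers: the blind forecast that the (methoxycarbonyl)methyl member would have the lower barrier holds: the barrier in electronic energy above the separated molecules at ωB97M-V/def2-TZVP//B3LYP-D3(BJ)/def2-SVP in the gas phase for the (methoxycarbonyl)methyl member, 12.0 kcal/mol, is lower than that for the isopropyl member, 13.8 kcal/mol. The blind forecast of 2.0 kcal/mol for the gap by which the (methoxycarbonyl)methyl member would lie below the other, both barriers taken in electronic energy above the separated molecules at ωB97M-V/def2-TZVP//B3LYP-D3(BJ)/def2-SVP in the gas phase, came out 0.2 kcal/mol too large, which counts as a hit. Read from the isopropyl member, the barrier in electronic energy above the separated molecules at ωB97M-V/def2-TZVP//B3LYP-D3(BJ)/def2-SVP in the gas phase of the isopropyl member lies 1.8 kcal/mol above that of the (methoxycarbonyl)methyl member.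

Now the two transition states. At each one the reacting atoms form a ring of five atoms. The bond orders are of Wiberg's kind, in the IAO basis, at B3LYP-D3(BJ)/def2-SVP. The changed group stands on C6. The bond to ask about next is O1-C6, then its partner C8-C3. The two members are about the same in the C8-C3 distance, the O1-C6 distance, the mean share of their change in bond order that the two forming bonds have made and the synchronicity, all at the transition state. Member by member, at the transition state of the isopropyl member, C8-C3 and O1-C6 are about equally far along, and C8-C3 and O1-C6 are about equally far along at the transition state of the (methoxycarbonyl)methyl member. On position along the path, the transition state is early in both members.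

At the product end, the reaction energy in electronic energy between the separate, relaxed molecules of the two sides at ωB97M-V/def2-TZVP//B3LYP-D3(BJ)/def2-SVP in the gas phase for the (methoxycarbonyl)methyl member, -51.2 kcal/mol, is lower than that for the isopropyl member, -49.3 kcal/mol. Taken at the level of the geometries, the barrier in electronic energy above the separated molecules at B3LYP-D3(BJ)/def2-SVP in the gas phase for the isopropyl member, 8.9 kcal/mol, is higher than that for the (methoxycarbonyl)methyl member, 6.6 kcal/mol.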